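`C[C:9](=O)[O:7]/[CH:8]=[CH:6]\[CH:3]=[N:1]\c1cc(F)cc(F)c1`

Which groups sit on the reacting atoms as drawn? An acetyl group sits on O7, a phenyl ring with two fluorine atoms sits on N1, and a chain of three carbons, C8, C6 and C3, links O7 to N1: `C[C:9](=O)[O:7]/[CH:8]=[CH:6]\[CH:3]=[N:1]\c1cc(F)cc(F)c1>>C[C:9](=O)[N:1](c1cc(F)cc(F)c1)/[CH:3]=[CH:6]\[CH:8]=[O:7]`.

The step drawn here, read from left to right, is a 1,5-shift of an acyl group from oxygen to nitrogen.

What is the reactant? It is an open chain whose one ring is the aryl ring on N1. O7 is an ester oxygen, bonded to the carbonyl carbon C9 and to the vinyl carbon C8. C8 is double-bonded to C6, and O7 and C3 are drawn cis across that double bond. C3 is single-bonded to C6 and double-bonded to N1, as the carbon of an imine. C8, C6 and C3 each bear one hydrogen. On C9 stand a methyl group and a carbonyl oxygen. The two fluorine atoms occupy the ring positions meta to the carbon that bears N1.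

Which bonds change? One bond forms and one breaks: N1-C9 forms and O7-C9 breaks. The acetyl group keeps its methyl group and its carbonyl oxygen. In the same step, C3-C6 rises to a double bond and C8-O7 rises to a double bond, while N1-C3 drops to a single bond and C6-C8 drops to a single bond. Nothing is added or lost, and the two structures are isomers.

What is new in the product? N1, now an amide nitrogen, bears C9, C3 and the aryl ring. O7, now an aldehyde oxygen, bears C8 alone. The new C3-C6 double bond is drawn cis, with N1 and C8 on the same side of it.

Gas phase, electronic energies, barriers from the reactant at its lowest located minimum; the geometries come from B3LYP-D3(BJ)/def2-SVP.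

18.4 kcal/mol at B3LYP/def2-SVP, 13.7 kcal/mol at B3LYP-D3(BJ)/def2-SVP: this step's barrier moves by -4.7 kcal/mol between the two.

In its class, 96 steps computed alike, the same change comes to -2.5 kcal/mol in the median and to between -4.8 kcal/mol and -0.6 kcal/mol in eight of ten: this step lies inside that span.

A next step of this class computed alike: its barrier at B3LYP/def2-SVP plus the class's median, give or take 2.3 kcal/mol, is what to expect at B3LYP-D3(BJ)/def2-SVP: it held in eight of ten or more of these steps.

On this step itself 18.4 kcal/mol with the median added gives 15.9 kcal/mol, 2.2 kcal/mol from the 13.7 kcal/mol at B3LYP-D3(BJ)/def2-SVP: within that allowance; taken as it is, the barrier at B3LYP/def2-SVP misses that at B3LYP-D3(BJ)/def2-SVP by 4.7 kcal/mol; this step is itself among the 96 steps counted.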